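How do I follow this nitrone and this alkyne through their reaction, bond by bond, and tell how high the barrier is?

Take it slowly, and start at the reactant end of the path, with nothing but the drawing in front of you. Here is the reaction as drawn: `CC(=O)/[CH:4]=[N+:3](/C)[O-:1].FC(F)(F)[C:7]#[C:8]C(F)(F)F>>CC(=O)[C@@H:4]1[N:3](C)[O:1][C:8](C(F)(F)F)=[C:7]1C(F)(F)F`. Read the left side atom by atom. In the left-hand molecule, C4 carries one hydrogen and an acetyl group, and a double bond joins it to N3. N3 bears a methyl group and a formal positive charge, and O1, bonded to N3, bears a formal negative charge. So the chain C4, N3, O1 has a carbon at one end and an oxygen at the other. In the other molecule, a triple bond joins C7 and C8, and each of these two carbons carries a trifluoromethyl group.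

Now turn to the right side. C4 is bonded to C7, O1 is bonded to C8, and a ring of five atoms has closed: C4, N3, O1, C8, C7. So two bonds form, C4-C7 and O1-C8. C4-N3 drops to a single bond. C7-C8, a triple bond on the left, is drawn as a double bond on the right. The step drawn here, read from left to right, is a 1,3-dipolar cycloaddition of a nitrone to an alkyne.

To go on from the drawing we need energies and bond orders, and they come with a convention. The level is B3LYP-D3(BJ)/def2-SVP in the gas phase and the energies are given in electronic energy, unless something else is named; a barrier is counted from the complex of the two partners. Bond orders are Wiberg bond orders in the IAO basis and charges are IAO charges. Keep your eye on the two pairs of atoms that end up bonded, C4 with C7 and O1 with C8. 2% into the stretch of the path in which the bonds change, the electronic energy at B3LYP-D3(BJ)/def2-SVP in the gas phase stands at 4.9 kcal/mol above the complex of the two partners; C4-C7 is 2.79 Å long (bond order 0.05), O1-C8 is 2.45 Å long (0.08).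

Where on the path does the transition state lie? The transition state comes at 47% of the stretch of the path in which the bonds change. How high does it stand? The climb comes to a 10.0 kcal/mol barrier in electronic energy above the complex of the two partners at B3LYP-D3(BJ)/def2-SVP in the gas phase. Beside it stands a 10.8 kcal/mol barrier in electronic energy above the complex of the two partners at ωB97M-V/def2-TZVP//B3LYP-D3(BJ)/def2-SVP in the gas phase. At the transition state the reacting atoms form a ring of five atoms, and the carbonyl group on C4 is s-trans: its oxygen lies on the side of its bond to C4 away from the double bond C4-N3.

How far have the bond changes come at that point? Judged by how far the bond changes have come at the transition state, 29% on average (under 40% early, over 60% late), the transition state is early; the per cent of the stretch says where it lies on the way, which is another measure. And do C4-C7 and O1-C8 change one after the other, or in the same stretch? Along the path C4-C7 and O1-C8 change together. The path runs in one stage.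

Now look once more at C4-C7 and O1-C8. 73% into the stretch of the path in which the bonds change, the electronic energy at B3LYP-D3(BJ)/def2-SVP in the gas phase stands at 1.6 kcal/mol below the complex of the two partners; C4-C7 is 1.91 Å long (bond order 0.67), O1-C8 is 1.70 Å long (0.73). At 73% of that stretch the path is not yet at its end: the energy there lies 42.2 kcal/mol above the minimum at the product end of the path. The calculation gives a -43.8 kcal/mol reaction energy in electronic energy between the minima at the two ends of the path at B3LYP-D3(BJ)/def2-SVP in the gas phase.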